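`C1CC([C:5]2(C3CCC3)[N:3]=[N:8][CH2:4][S:7]2)C1`

Bonds to track: C4-N8 and N3-C5 have to break, both of them ring bonds of the reactant, in `C1CC([C:5]2(C3CCC3)[N:3]=[N:8][CH2:4][S:7]2)C1>>C1CC([C-:5](C2CCC2)[S+:7]=[CH2:4])C1.[N:3]#[N:8]`. As drawn, from left to right, this step is a loss of dinitrogen from a 2,5-dihydro-1,3,4-thiadiazole to a reactive thiocarbonyl ylide, which goes on to a thiirane in the Barton-Kellogg olefination. Reactant first. It is a five-membered ring, walked as C5, N3, N8, C4, S7, with a double bond between N3 and N8. C5 is a quaternary carbon: it holds N3, S7 and two cyclobutyl groups, each a four-membered carbon ring attached through one of its ring carbons. C4 is a methylene between N8 and S7, carrying two hydrogens. S7 is the one sulfur of the ring, singly bonded to C4 and to C5. Now the products. N3 and N8 leave as a separate molecule, with N8-N3 as the triple bond of dinitrogen. The other product is an open three-atom chain of C4, S7 and C5. In it C4-S7 rises to a double bond, which makes C4 a methylene end. S7 now bears a formal positive charge, and C5 bears a formal negative charge beside its two cyclobutyl groups. Gas phase, electronic energies, barriers from the reactant at its lowest located minimum; the geometries come from B3LYP-D3(BJ)/def2-SVP. 33.2 kcal/mol at M06-2X/def2-TZVP, 34.4 kcal/mol at ωB97M-V/def2-TZVP: this step's barrier moves by +1.2 kcal/mol between the two. In its class, 36 steps computed alike, the same change comes to +1.8 kcal/mol in the median and to between +1.2 kcal/mol and +2.5 kcal/mol in eight of ten: this step lies at the lower edge of that span. On a next step computed alike the M06-2X/def2-TZVP barrier and the class's median together estimate the barrier that ωB97M-V/def2-TZVP would give, allowance 0.7 kcal/mol: no fewer than eight of ten counted steps lay within the allowance. This step's own barriers, 33.2 kcal/mol at M06-2X/def2-TZVP and 34.4 kcal/mol at ωB97M-V/def2-TZVP, differ by 1.2 kcal/mol; once the median is added the distance is 0.6 kcal/mol (the sum: 35.0 kcal/mol): within the allowance. This step is one of the 36 steps counted.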